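Nothing can be judged until the drawing is on the table: `C(C[C@H]([NH2+:3][C@@:9]([O-:2])(Oc1ccccc1)C)[C@H]1O[C@H]2[C@H](OC(C)(C)O2)[C@H]1O)(=O)N[C@H](C(=O)N[C@H](C(=O)O)C)C(C)C.c1cc[c:1]([nH:11]c1)=[O:5]>>N(C(=O)C[C@H]([NH:3][C@@:9](C)([OH:2])Oc1ccccc1)[C@@H]1[C@@H]([C@@H]2[C@@H](OC(C)(C)O2)O1)O)[C@@H](C(C)C)C(=O)N[C@H](C(O)=O)C.[OH:5][c:1]1[n:11]cccc1`.

The forecaster pictured the pyridone as a shuttle working at both ends on the adduct. It reasoned that in the gas phase nothing would screen the positive nitrogen from the negative oxygen. Neutralising those charges should release a great deal of energy, and the forecaster expected part of that gain to be spent on the hydroxy tautomer of the pyridone, mistaking it for the less favoured form, though in the gas phase it is slightly the more stable. The forecaster concluded that the step should run strongly downhill. It reasoned that such a strong release should keep the barrier down. It judged that the heavy atoms should need little reorganisation. It argued that zero-point loss in the moving protons should lower the free-energy barrier further. The forecaster reasoned that the alkoxide oxygen O2 should be the strongest driver, so H11 should move first. H11 should therefore stand slightly nearer O2 than N11 at the transition state.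

What can a sceptic read off the drawing alone? In the reactant, C9 carries a methyl group, a phenoxy group, O2 and N3. N3 bears H3 and a formal positive charge, and O2 bears a formal negative charge. The pyridone has H11 on N11 and O5 double-bonded to C1. O2-H11 and H3-O5 form, while N3-H3 and N11-H11 break.

The drawing shows a proton relay through 2-pyridone which converts a zwitterionic tetrahedral adduct into the neutral one.

Every claim about energy now needs a stated basis. Structures and energies rest on OrbMol v2, which is a neural network potential. Gas-phase free energy (Grimme's treatment of low modes, 298 K, 1 atm) is meant, measured from the minimum on the reactant side; at the reactant end the molecules form one complex.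

What does the whole step amount to? The calculation gives a reaction energy that comes to -5.7 kcal/mol between the minima at either end, with the products still together as one complex. And how high is the hurdle? The answer is a barrier of 1.1 kcal/mol. The blind guess of 3.0 kcal/mol for the barrier lies 1.9 kcal/mol over the calculated value. The barrier is counted from one arrangement and conformer of the partners, and a lower one is not ruled out.

Lengths need testing next, and the reference has to be known. Where do the two hydrogens sit in the reactant? The optimised structure has N3-H3 of length 1.05 Å at the path's start and N11-H11 at 1.04 Å at the reactant end of the path.

What of H11 on the oxygen side at the transition state? The computed geometry shows O2-H11 measuring 1.15 Å in the transition structure. The forecast of 1.15 Å for O2-H11 is exactly the calculated value.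

And the other proton, H3? Its nitrogen side comes with N3-H3 of length 1.15 Å at the saddle point. On its oxygen side, O2-H11 at the saddle, 1.15 Å, is shorter than H3-O5, 1.38 Å.

Lengths alone leave open how far each bond has changed. Bond orders are Wiberg's, computed with GFN2-xTB. For the two bonds that form, the saddle point carries O2-H11 with a bond order of 0.51 at the transition state and H3-O5 with a bond order of 0.27. For the two that break, the figures are N3-H3 with a bond order of 0.61 and N11-H11 with a bond order of 0.36. Beside these four stand C9-O2 with a bond order of 1.14 and O5-C1 with a bond order of 1.34.

One distance remains to be checked, on the nitrogen of the pyridone, where the computed saddle point shows N11-H11 of length 1.34 Å at the transition state. The guess of 1.32 Å for N11-H11 is 0.02 Å shorter than the calculated value. The potential approximates ωB97M-V with def2-TZVPD. A correction fitted to DFT on related steps lowered the energy of the saddle point by three tenths of a kcal/mol.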